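Question: what does this step do to its bonds, and how does its barrier stand among the steps of its class? The reactant `C[CH:6](C)[C:2](C)(C)[Se@:8](C)=[O:4]` is a selenoxide. Se8 carries a methyl group, the oxygen O4 through a drawn double bond, and the carbon C2, and it is drawn as a stereocentre. C2 bears no hydrogen: its other three neighbours are two methyl groups and C6. C6, the adjacent carbon, bears two methyl groups and one hydrogen, H6. All atoms are drawn without formal charge. The step as drawn is `C[CH:6](C)[C:2](C)(C)[Se@:8](C)=[O:4]>>C[C:6](C)=[C:2](C)C.C[Se:8][OH:4]`. As drawn, from left to right, this step is a selenoxide syn elimination. The atoms that take part are H6, O4, Se8, C2 and C6, all of them in the one reactant molecule. Two bonds break and one forms. The H6-C6 bond breaks, and C6 loses its hydrogen. The new H6-O4 bond places that hydrogen on the oxygen of the same molecule. The C2-Se8 bond breaks, and this separates the selenium from the carbon skeleton. C6-C2 rises to a double bond. The four methyl groups on C2 and C6 and the methyl group on Se8 keep their bonds throughout. One molecule therefore gives two: the alkene `C[C:6](C)=[C:2](C)C`, in which C2 and C6 are joined by the new double bond and each bears two methyl groups, and `C[Se:8][OH:4]`, in which Se8 bears its methyl group and a hydroxyl group, the selenium-oxygen link now being drawn single. Both barriers are electronic energies in the gas phase, counted from the reactant at its lowest located minimum, on geometries from B3LYP-D3(BJ)/def2-SVP. The barrier of this step: 16.1 kcal/mol at B3LYP/def2-SVP; 16.8 kcal/mol at B3LYP-D3(BJ)/def2-SVP; the move, +0.7 kcal/mol. For that change the class's median is +0.7 kcal/mol over 57 steps computed alike; eight of ten lie between +0.1 kcal/mol and +1.3 kcal/mol; this step lies inside that span. The barrier at B3LYP/def2-SVP with the class's median added came within 0.6 kcal/mol of the barrier at B3LYP-D3(BJ)/def2-SVP in eight of ten or more of these steps: allow for as much on a next step of the class. For this step the sum is 16.8 kcal/mol and the barrier at B3LYP-D3(BJ)/def2-SVP 16.8 kcal/mol: 0.0 kcal/mol apart, within the allowance; without the median added the miss is 0.7 kcal/mol; this step is itself among the 57 steps counted. B3LYP-D3(BJ)/def2-SVP puts this step's barrier too low: on the same geometries ωB97M-V/def2-TZVP gives 26.1 kcal/mol.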